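`CC(C)(C)/[C:4](C)=[S+:1]/[O-:3].N#C[C:9]#[C:2]C#N`

Trust nothing that the drawing cannot show, and begin with what it does show. C4 carries a tert-butyl group and a methyl group and stands double-bonded to S1. S1 bears the positive formal charge, and O3, attached to S1, bears the negative one. On the alkyne, C9 and C2 are joined by a triple bond, and each of the two atoms carries a cyano group, so the alkyne reads the same from either end as drawn. The whole change, as drawn, is `CC(C)(C)/[C:4](C)=[S+:1]/[O-:3].N#C[C:9]#[C:2]C#N>>CC(C)(C)[C@@:4]1(C)[S:1][O:3][C:2](C#N)=[C:9]1C#N`. As drawn, from left to right, this step is a 1,3-dipolar cycloaddition of a sulfine (a thiocarbonyl oxide) to an alkyne.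

Now read the two sides against each other, atom by atom. Two bonds form: C4-C9 and O3-C2. C4-S1 drops to a single bond. C9-C2 is a triple bond on the left and a double bond on the right. S1-O3 is drawn as a single bond on both sides. The drawn product has a ring of five atoms, and it runs C4, S1, O3, C2, C9 and back to C4. Three of these atoms come from the sulfine and two from the alkyne. C4 ends with four neighbours: the carbon of the tert-butyl group, the carbon of the methyl group, S1 and C9. The cyano groups stay on C2 and C9. Neither S1 nor O3 keeps a formal charge on the right.

The structures end there, and from here on each claim rests on the calculation. What follows is electronic energy at B3LYP-D3(BJ)/def2-SVP in the gas phase wherever nothing else is named, with each barrier counted from the complex of the two partners. By bond order is meant the Wiberg bond order in the IAO basis.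

At a point on the way up, how far apart are C4 and C9, and how far apart are O3 and C2? At 26% of the stretch of the path in which the bonds change the electronic energy at B3LYP-D3(BJ)/def2-SVP in the gas phase is 15.3 kcal/mol above the complex of the two partners, with C4-C9 at 2.70 Å (bond order 0.11), O3-C2 at 2.00 Å (0.28).

Where, along that stretch, is the transition state? The transition state comes at 37% of the stretch of the path in which the bonds change, and judged by how far the bond changes have come, the transition state is early.

How high is it? The calculation gives a 17.3 kcal/mol barrier in electronic energy above the complex of the two partners at B3LYP-D3(BJ)/def2-SVP in the gas phase. Beside it stands a 22.8 kcal/mol barrier in electronic energy above the complex of the two partners at ωB97M-V/def2-TZVP//B3LYP-D3(BJ)/def2-SVP in the gas phase.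

How many stages lie between the two ends? The path has a single stage.

Past the saddle point, what do C4 and C9, and O3 and C2, show? At 51% of the stretch of the path in which the bonds change the electronic energy at B3LYP-D3(BJ)/def2-SVP in the gas phase is 12.6 kcal/mol above the complex of the two partners, with C4-C9 at 2.46 Å (bond order 0.37), O3-C2 at 1.57 Å (0.77). At 51% of that stretch the path is not yet at its end: the energy there lies 61.4 kcal/mol above the minimum at the product end of the path. The step as a whole has a reaction energy in electronic energy between the minima at the two ends of the path at B3LYP-D3(BJ)/def2-SVP in the gas phase that comes to -48.8 kcal/mol. The def2-SVP basis is too small for the bonds of oxidised sulfur. B3LYP-D3(BJ)/def2-SVP puts this step's reaction energy too low: on the same geometries ωB97M-V/def2-TZVP gives -46.2 kcal/mol.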